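`C[N+:3](C)([O-:6])[CH2:9]/[CH:8]=[CH:5]/C1CC1>>C[N:3](C)[O:6][C@@H:5](C1CC1)[CH:8]=[CH2:9]`

`CCC/[CH:5]=[CH:8]/[CH2:9][N+:3](C)(C)[O-:6]>>CCC[C@H:5]([CH:8]=[CH2:9])[O:6][N:3](C)C`

The pair shown is made of two reactions of a single class: each time, from left to right as drawn, a [2,3]-Meisenheimer rearrangement of an allylic amine oxide.

The single change between the two structures lies in the group on C5: the cyclopropyl member carries a three-membered carbon ring there, bonded through one ring carbon, and the propyl member carries an open chain of three carbons. On the left-hand side of each reaction stands an amine oxide. Its N3 bears a formal positive charge and holds two methyl groups, the methylene carbon C9, and O6, which bears a formal negative charge. C9 is bonded to C8, and C8 is double-bonded to C5. On the right-hand side stands an uncharged molecule in which O6 links N3 to C5, and C5 carries a vinyl group made up of C8 and C9. The bond changes are alike for both members. The C5-O6 bond forms and the C9-N3 bond breaks. C8-C9 rises to a double bond, and C5-C8 drops to a single bond. The varied group stands directly on C5, one of the atoms whose bonds change, on both sides: on the left it is a substituent of an alkene carbon, and on the right it shares C5 with O6, C8 and one hydrogen, which makes C5 a stereocentre as drawn.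

A difference of 1.0 kcal/mol or less is too close to call; above that, the lower reaction energy is the more negative or less positive one; either member's reaction energy is a difference between the reactant and the product, each at its lowest located minimum: right-hand side less left-hand side; only the medium changes; the reaction energies stay electronic and at B3LYP-D3(BJ)/def2-SVP; reactants and products keep their gas-phase structures, and the solvent model is applied to these in a single-point calculation.

The reaction energies in the gas phase are -14.2 kcal/mol (the cyclopropyl member) and -15.4 kcal/mol (the propyl member), so that the propyl member lies 1.2 kcal/mol lower.

Taken in a conductor-like polarizable continuum model of acetonitrile, the reaction energy is -7.6 kcal/mol in the cyclopropyl member's case and -9.1 kcal/mol in the propyl member's: a difference of 1.5 kcal/mol, and the propyl member lies lower.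

Subtracting the cyclopropyl member's reaction energy from the propyl member's gives the energy of a formal exchange: the propyl member's reaction forwards, the cyclopropyl member's backwards.

Between the gas phase and the conductor-like model of acetonitrile the shifts in reaction energy are +6.6 kcal/mol for the cyclopropyl member, +6.3 kcal/mol for the propyl member; with its sign, the difference is -1.2 kcal/mol before and -1.5 kcal/mol after the change, 0.3 kcal/mol apart.

From 81 reactions of this class 128 pairs were formed and counted: signs aside, the median is 6.6 kcal/mol for a reaction energy's shift and 0.8 kcal/mol for a difference's change, and 1.3 kcal/mol bounds the change in eight pairs out of ten; for the 81 pairs that can be ranked in the gas phase, the ranking in the conductor-like model of acetonitrile is the same in 72, reversed in none and too close to call in 9; the pairs counted for the class include this pair.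

On a further pair from this class, no correction is applied: the difference in the gas phase is taken over in the conductor-like model of acetonitrile, and eight times out of ten that misses by 1.3 kcal/mol or less; of the 81 ranked pairs the ranking survives in 72; for a single reaction energy the median shift is 6.6 kcal/mol: at least twice a difference's 0.8 kcal/mol; the accuracy of the continuum model is not what these counts test.

The rule, applied to this pair, misses by 0.3 kcal/mol, within the 1.3 kcal/mol allowed; in the gas phase as in the conductor-like model of acetonitrile, the lower reaction energy belongs to the propyl member.

How often such an estimate holds was counted on some computed cases of the class; for further cases it may hold less often.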